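Start with the groups around the reacting atoms in `C1C[N+:5]([O-:1])=[CH:6]C1.C1COC([C:2]#[CH:4])O1>>C1C[N:5]2[O:1][C:2](C3OCCO3)=[CH:4][C@H:6]2C1`. On the left partner, C6 carries one hydrogen and a ring methylene and is drawn double to N5. N5 has a positive formal charge and carries O1, which has a negative one. N5 and C6 both sit in a five-membered ring. On the other partner, C4 is the end of the triple bond and carries one hydrogen, while C2 carries a ring carbon bearing two oxygens, part of another five-membered ring.

As drawn, from left to right, this step is a 1,3-dipolar cycloaddition of a nitrone to an alkyne.

Two bonds form, C6-C4 and O1-C2, and they close a new five-membered ring of N5, O1, C2, C4 and C6. C6-N5 drops to a single bond, and C4-C2 is drawn triple on the left and double on the right.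

As someone planning this reaction, I want one figure for the height of the step, yet the same saddle point can be quoted with several. Which figure is meant by the barrier? How far does it move with the kind of energy, and how far with the level?

To pin down the terms, here the level is ωB97M-V/def2-TZVP//B3LYP-D3(BJ)/def2-SVP in the gas phase, energies are told in electronic energy and a barrier is measured from the complex of the two partners, save where something else is named. The climb to the saddle point comes to a 17.9 kcal/mol barrier at ωB97M-V/def2-TZVP//B3LYP-D3(BJ)/def2-SVP in the gas phase, in electronic energy, above the complex of the two partners.

Zero-point energy is the next correction, and it brings a 17.9 kcal/mol barrier at ωB97M-V/def2-TZVP//B3LYP-D3(BJ)/def2-SVP in the gas phase, in electronic energy with zero-point energy, above the complex of the two partners. At B3LYP-D3(BJ)/def2-SVP in the gas phase, electronic energy with zero-point energy in place of electronic energy moves the barrier, counted from the complex of the two partners, by 0.0 kcal/mol: the two values count as about the same.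

Enthalpy is next, and the step shows a 17.0 kcal/mol barrier at ωB97M-V/def2-TZVP//B3LYP-D3(BJ)/def2-SVP in the gas phase, in enthalpy, above the complex of the two partners. At B3LYP-D3(BJ)/def2-SVP in the gas phase, enthalpy in place of electronic energy moves the barrier, counted from the complex of the two partners, by 0.9 kcal/mol: the two values count as about the same.

Free energy comes next, with a 19.3 kcal/mol barrier at ωB97M-V/def2-TZVP//B3LYP-D3(BJ)/def2-SVP in the gas phase, in free energy (harmonic, 1 atm), above the complex of the two partners. At B3LYP-D3(BJ)/def2-SVP in the gas phase, free energy (harmonic, 1 atm) in place of electronic energy raises the barrier, counted from the complex of the two partners, by 1.4 kcal/mol.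

The treatment of the low modes is another choice, and it gives an 18.9 kcal/mol barrier at ωB97M-V/def2-TZVP//B3LYP-D3(BJ)/def2-SVP in the gas phase, in free energy (low modes after Grimme, 1 atm), above the complex of the two partners. At B3LYP-D3(BJ)/def2-SVP in the gas phase, free energy (low modes after Grimme, 1 atm) in place of electronic energy moves the barrier, counted from the complex of the two partners, by 1.0 kcal/mol: the two values count as about the same.

The standard state of a free energy is the reference concentration at which each dissolved species is counted, a fixed amount per volume.

Changing the standard state of the harmonic free energy gives a 19.3 kcal/mol barrier at ωB97M-V/def2-TZVP//B3LYP-D3(BJ)/def2-SVP in the gas phase, in free energy (harmonic, 1 M), above the complex of the two partners. At B3LYP-D3(BJ)/def2-SVP in the gas phase, free energy (harmonic, 1 M) in place of electronic energy raises the barrier, counted from the complex of the two partners, by 1.4 kcal/mol.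

With the low modes treated as before, the step shows an 18.9 kcal/mol barrier at ωB97M-V/def2-TZVP//B3LYP-D3(BJ)/def2-SVP in the gas phase, in free energy (low modes after Grimme, 1 M), above the complex of the two partners. At B3LYP-D3(BJ)/def2-SVP in the gas phase, free energy (low modes after Grimme, 1 M) in place of electronic energy moves the barrier, counted from the complex of the two partners, by 1.0 kcal/mol: the two values count as about the same.

Now keep the structures and change the method behind the energy: one set of structures, the saddle point and the minima on both sides as optimised at B3LYP-D3(BJ)/def2-SVP, gives a barrier in electronic energy above the complex of the two partners in the gas phase of 16.4 kcal/mol at B3LYP-D3(BJ)/def2-SVP, 15.3 kcal/mol at B3LYP-D3(BJ)/6-31G(d), 19.4 kcal/mol at ωB97X-D/6-311+G(d,p), 19.6 kcal/mol at ωB97X-D/def2-TZVP and 17.9 kcal/mol at ωB97M-V/def2-TZVP.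

Each of these can be held against the level of the geometry. Start with the same functional on another basis set: with B3LYP-D3(BJ)/def2-SVP as the reference, B3LYP-D3(BJ)/6-31G(d)//B3LYP-D3(BJ)/def2-SVP gives a barrier, counted from the complex of the two partners, that is 1.1 kcal/mol lower, in electronic energy in the gas phase.

Turning to another functional, with B3LYP-D3(BJ)/def2-SVP as the reference, ωB97X-D/6-311+G(d,p)//B3LYP-D3(BJ)/def2-SVP gives a barrier, counted from the complex of the two partners, that is 3.0 kcal/mol higher, in electronic energy in the gas phase.

With another basis set on that functional, with B3LYP-D3(BJ)/def2-SVP as the reference, ωB97X-D/def2-TZVP//B3LYP-D3(BJ)/def2-SVP gives a barrier, counted from the complex of the two partners, that is 3.2 kcal/mol higher, in electronic energy in the gas phase.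

The step leads to the product ring.

The step has a reaction energy of -41.4 kcal/mol at B3LYP-D3(BJ)/def2-SVP in the gas phase, in electronic energy, between the minima at the two ends of the path.

It also has a reaction energy of -45.2 kcal/mol at ωB97M-V/def2-TZVP//B3LYP-D3(BJ)/def2-SVP in the gas phase, in electronic energy, between the minima at the two ends of the path.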